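Look at the groups around the reacting atoms in `C/[CH:7]=[C:9](/N)[C:1](=[O:6])[OH:3]>>C[C@H:7]([OH:3])[C:9](N)=[C:1]=[O:6]`. C7 carries a methyl group and one hydrogen, C9 carries an amino group, and C1, the carbon of a carboxylic acid, is joined to C9 and bears the carbonyl oxygen O6 and the hydroxyl oxygen O3. The bonds that change in this step: a carbon-oxygen bond forms, a carbon-oxygen bond breaks, a carbon-carbon single bond becomes a double bond and a carbon-carbon double bond becomes a single bond; the members of its class, steps that start from one molecule, drawn from two public data sets and recomputed here, share this pattern. For the class it counts which bonds change and which of them share an atom, nothing else in the molecule; no member has more than 10 non-hydrogen atoms. So what are you looking at? The reactant is an amino acid with a carbon-carbon double bond between C7 and C9, right next to the acid carbon. Which atom does O3 leave, and where does it end up? It leaves C1, as the bond C1-O3 breaks, and it ends up on C7, where the new bond C7-O3 forms. C9-C7 drops to a single bond, and C1-C9 rises to a double bond. What do the reacting atoms do at the saddle point? There C7, C9, C1 and O3 form a ring of four atoms, and O6 lies outside it. And what is new in the product? It is a ketene, with C9, C1 and O6 in a row joined by two double bonds. C1 now bears O6 alone, and C7 is a stereocentre bearing the hydroxyl group, a hydrogen and the methyl group. Electronic energies in the gas phase, barriers from the minimum at the reactant end of the path; both levels on geometries from B3LYP-D3(BJ)/def2-SVP. 71.5 kcal/mol at B3LYP-D3(BJ)/def2-SVP, 70.8 kcal/mol at ωB97M-V/def2-TZVP: this step's barrier moves by -0.7 kcal/mol between the two. In its class, 302 steps computed alike, the same change comes to +0.7 kcal/mol in the median and to between -1.5 kcal/mol and +4.4 kcal/mol in eight of ten: this step lies inside that span. Here the allowance outweighs the class's median move, +0.7 kcal/mol; take the barrier at B3LYP-D3(BJ)/def2-SVP of a next step computed alike and add the median of its class; the barrier at ωB97M-V/def2-TZVP should lie within 3.7 kcal/mol of that: of the steps counted, eight of ten or more bear that out. This step's own barriers, 71.5 kcal/mol at B3LYP-D3(BJ)/def2-SVP and 70.8 kcal/mol at ωB97M-V/def2-TZVP, differ by 0.7 kcal/mol; adding the median gives 72.2 kcal/mol and leaves 1.4 kcal/mol: within the allowance; here the barrier at B3LYP-D3(BJ)/def2-SVP taken as it is lies nearer than the sum. The 302 steps counted include this step.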